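`CC(=O)c1cc[c:7]([C:4]([N-:1][O:3][C:9](C)=O)=[O:6])cc1`

What is the barrier of this step, and what does that number become as one goes through the kinds of energy?

N1 bears the negative charge and sits between C4 and O3. C4 is a carbonyl carbon, double-bonded to O6 and joined to the ring carbon C7. O3 carries an acetyl group through C9, and the benzene ring carries a second acetyl group para to C7. The reaction as drawn is `CC(=O)c1cc[c:7]([C:4]([N-:1][O:3][C:9](C)=O)=[O:6])cc1>>C[C:9](=O)[O-:3].CC(=O)c1cc[c:7]([N:1]=[C:4]=[O:6])cc1`.

As drawn, from left to right, this step is a Lossen rearrangement of an O-acyl hydroxamate anion to an isocyanate and a carboxylate ion.

As drawn, C7-N1 forms, while C7-C4 and N1-O3 break, and C4-N1 rises to a double bond.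

From the structures one would expect the negative charge on N1 to drive the step. The forecaster reasoned that the nitrogen lone pair would be freed to form the new double bond to C4. It expected the para acetyl group to raise the barrier by destabilising an electron-deficient bridge at C7. The forecaster judged that effect to be moderate. The carboxylate should be a good leaving group, and the surrounding medium should stabilise its developing charge. For the overall energy, the forecaster argued that a strong cumulated unit and a delocalised carboxylate would replace a weak nitrogen-oxygen bond and what it mistook for a localised nitrogen anion (the charge on N1 is in fact delocalised onto O6). The step should therefore release energy.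

Turning to the calculation, what follows is electronic energy at ωB97M-V/def2-TZVP on geometries from B3LYP-D3(BJ)/ma-def2-SVP (with p functions on hydrogen) in a conductor-like polarizable continuum model of water wherever nothing else is named, with each barrier counted from the reactant at its lowest located minimum; the geometries were optimised in that medium too. The calculation finds a barrier in electronic energy above the reactant at its lowest located minimum at ωB97M-V/def2-TZVP//B3LYP-D3(BJ)/ma-def2-SVP (with p functions on hydrogen) in a conductor-like polarizable continuum model of water that comes to 31.6 kcal/mol.

The blind forecast of 20.0 kcal/mol for the barrier in electronic energy above the reactant at its lowest located minimum at ωB97M-V/def2-TZVP//B3LYP-D3(BJ)/ma-def2-SVP (with p functions on hydrogen) in a conductor-like polarizable continuum model of water came out 11.6 kcal/mol too low.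

The bare electronic energy is only the starting point, and zero-point energy comes next. Going from electronic energy to electronic energy with zero-point energy at B3LYP-D3(BJ)/ma-def2-SVP (with p functions on hydrogen) in a conductor-like polarizable continuum model of water lowers the barrier, counted from the reactant at its lowest located minimum, by 3.0 kcal/mol. The step then has a barrier in electronic energy with zero-point energy above the reactant at its lowest located minimum at ωB97M-V/def2-TZVP//B3LYP-D3(BJ)/ma-def2-SVP (with p functions on hydrogen) in a conductor-like polarizable continuum model of water that comes to 28.6 kcal/mol.

The enthalpy of activation is the enthalpy of the saddle point minus that of the reactant, the heat needed at constant pressure to reach the saddle point. Going from electronic energy to enthalpy at B3LYP-D3(BJ)/ma-def2-SVP (with p functions on hydrogen) in a conductor-like polarizable continuum model of water lowers the barrier, counted from the reactant at its lowest located minimum, by 2.4 kcal/mol. The saddle point now stands at a barrier in enthalpy above the reactant at its lowest located minimum at ωB97M-V/def2-TZVP//B3LYP-D3(BJ)/ma-def2-SVP (with p functions on hydrogen) in a conductor-like polarizable continuum model of water that comes to 29.2 kcal/mol.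

Free energy is the next kind. Going from electronic energy to free energy (harmonic, 1 atm) at B3LYP-D3(BJ)/ma-def2-SVP (with p functions on hydrogen) in a conductor-like polarizable continuum model of water lowers the barrier, counted from the reactant at its lowest located minimum, by 4.5 kcal/mol. This treatment yields a barrier in free energy (harmonic, 1 atm) above the reactant at its lowest located minimum at ωB97M-V/def2-TZVP//B3LYP-D3(BJ)/ma-def2-SVP (with p functions on hydrogen) in a conductor-like polarizable continuum model of water that comes to 27.1 kcal/mol.

Low modes can be handled differently. Going from electronic energy to free energy (low modes after Grimme, 1 atm) at B3LYP-D3(BJ)/ma-def2-SVP (with p functions on hydrogen) in a conductor-like polarizable continuum model of water lowers the barrier, counted from the reactant at its lowest located minimum, by 3.9 kcal/mol. The step here has a barrier in free energy (low modes after Grimme, 1 atm) above the reactant at its lowest located minimum at ωB97M-V/def2-TZVP//B3LYP-D3(BJ)/ma-def2-SVP (with p functions on hydrogen) in a conductor-like polarizable continuum model of water that comes to 27.7 kcal/mol.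

The standard state remains. The harmonic treatment gives a barrier in free energy (harmonic, 1 M) above the reactant at its lowest located minimum at ωB97M-V/def2-TZVP//B3LYP-D3(BJ)/ma-def2-SVP (with p functions on hydrogen) in a conductor-like polarizable continuum model of water that comes to 27.1 kcal/mol. With the low modes after Grimme, the step shows a barrier in free energy (low modes after Grimme, 1 M) above the reactant at its lowest located minimum at ωB97M-V/def2-TZVP//B3LYP-D3(BJ)/ma-def2-SVP (with p functions on hydrogen) in a conductor-like polarizable continuum model of water that comes to 27.7 kcal/mol.

Where does the step lead? The path ends at a reaction energy of -30.6 kcal/mol in electronic energy between the minima at the two ends of the path at ωB97M-V/def2-TZVP//B3LYP-D3(BJ)/ma-def2-SVP (with p functions on hydrogen) in a conductor-like polarizable continuum model of water. The geometry method gives a reaction energy of -35.5 kcal/mol in electronic energy between the minima at the two ends of the path at B3LYP-D3(BJ)/ma-def2-SVP (with p functions on hydrogen) in a conductor-like polarizable continuum model of water. The separated species show a reaction energy of -25.9 kcal/mol in electronic energy between the separate, relaxed molecules of the two sides at ωB97M-V/def2-TZVP//B3LYP-D3(BJ)/ma-def2-SVP (with p functions on hydrogen) in a conductor-like polarizable continuum model of water.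

The blind forecast of -30.0 kcal/mol for the reaction energy in electronic energy between the separate, relaxed molecules of the two sides at ωB97M-V/def2-TZVP//B3LYP-D3(BJ)/ma-def2-SVP (with p functions on hydrogen) in a conductor-like polarizable continuum model of water came out 4.1 kcal/mol too low.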